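What could a forecaster see of this step, and what could it not? It had the structures, the bonds that change, the level and the medium, and it had no number of the calculation. The reaction as drawn is `C[S@@:5](=[N:7]C(=O)c1ccco1)[C:1](C)(C)[CH3:4]>>C[S:5][NH:7]C(=O)c1ccco1.C[C:1](C)=[CH2:4]`. The step drawn here, read from left to right, is a syn elimination of a sulfilimine over five centres, the nitrogen taking the beta hydrogen, giving an alkene and a sulfenamide.

What does the drawing itself tell us? Sulfur S5 carries a methyl group, the tert-butyl carbon C1 and a double bond to N7. N7 carries an acyl group that ends in a furan ring. H4 sits on C4, one of the methyl carbons of the tert-butyl group. H4-C4 breaks, C1-S5 breaks, H4-N7 forms, S5-N7 drops to a single bond, and C4-C1 rises to a double bond.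

From here on the reasoning had to be a forecast. The forecaster reasoned that the tertiary carbon C1 would make the C1-S5 bond weak. It expected the alkene to be well stabilized, and it expected that to help the step along. The forecaster thought that the acyl group would make N7 a poorer base for H4, and that it would also leave sulfur more positive and assist the departure of the alkyl fragment. The forecaster inferred a barrier from these features. The forecaster pictured a cyclic arrangement in which H4 would be caught between C4 and N7. It expected the carbon-sulfur bond to be stretched but not gone, and it put a length on each of these two bonds. The forecaster reasoned that bond breaking and bond making would be balanced, so the transition state should sit in the middle of the path.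

What has to be known, then, and in what terms? Distances can be checked directly. How long is H4-C4 at the saddle point? The resting structure has an H4-C4 distance of 1.10 Å at the reactant end of the path, and the saddle point has an H4-C4 distance of 1.25 Å at the transition state. The forecast of 1.38 Å for H4-C4 turned out 0.13 Å too long.

And the bond to sulfur? Here the calculation gives a C1-S5 distance of 1.87 Å at the reactant end of the path, then a C1-S5 distance of 2.50 Å at the transition state. The forecast of 2.30 Å for C1-S5 turned out 0.20 Å too short.

H4 also has to land somewhere. On the nitrogen side, the optimised structure has an H4-N7 distance of 1.47 Å, against an H4-N7 distance of 1.02 Å at the product end of the path. One angle completes the geometry: the saddle point has an angle H4-C4-C1-S5 of -8° at the transition state.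

Distances leave one thing open, and bond orders have to settle it. The bond orders are of Wiberg's kind, in the IAO basis and the charges are IAO charges, at B3LYP-D3(BJ)/def2-SVP. For the two bonds that break, the saddle point has H4-C4 with a bond order of 0.58 at the transition state and C1-S5 with a bond order of 0.38. The bond that forms stands at H4-N7 with a bond order of 0.31, and the bond between the two alkene carbons at C4-C1 with a bond order of 1.29.

How far has each bond travelled? H4-C4 has covered 39% of the way to its product bond order, and H4-N7 has covered 36% of the way to its product bond order. C1-S5 has covered 57% of the way to its product bond order. Where on the path does that put the saddle point? On average the three forming and breaking bonds stand at 44% of their change in bond order. The blind forecast that the transition state would be central holds: the saddle point is central. Is the change divided into stages? Along the path the bonds change in one stage, and along the path H4-C4 and H4-N7 change together.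

The energies remain, and they need a convention. The level is ωB97M-V/def2-TZVP//B3LYP-D3(BJ)/def2-SVP in the gas phase, the energies are given in electronic energy and a barrier is counted from the minimum at the reactant end of the path, unless something else is named. The step as a whole comes with a -5.4 kcal/mol reaction energy at ωB97M-V/def2-TZVP//B3LYP-D3(BJ)/def2-SVP in the gas phase, in electronic energy, between the minima at the two ends of the path. Does a surrounding medium matter to the climb? Going from the gas phase to a conductor-like polarizable continuum model of acetonitrile at B3LYP-D3(BJ)/def2-SVP, in electronic energy, raises the barrier, counted from the reactant at its lowest located minimum, by 2.2 kcal/mol. Going from the gas phase to a conductor-like polarizable continuum model of toluene at B3LYP-D3(BJ)/def2-SVP, in electronic energy, raises the barrier, counted from the reactant at its lowest located minimum, by 1.2 kcal/mol.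

How high is the saddle point, and how much does the answer depend on the method? Level after level on the same structures (the saddle point and the minima on both sides, from B3LYP-D3(BJ)/def2-SVP), the barrier in electronic energy above the minimum at the reactant end of the path in the gas phase reads 19.7 kcal/mol at B3LYP-D3(BJ)/def2-SVP, 22.9 kcal/mol at B3LYP-D3(BJ)/6-31G(d), 28.0 kcal/mol at M06-2X/6-311+G(d,p), 27.4 kcal/mol at PBE0-D3(BJ)/def2-TZVP and 32.1 kcal/mol at ωB97M-V/def2-TZVP. The blind forecast of 29.0 kcal/mol for the barrier in electronic energy above the minimum at the reactant end of the path at ωB97M-V/def2-TZVP//B3LYP-D3(BJ)/def2-SVP in the gas phase turned out 3.1 kcal/mol too low.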